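I start at the reactant end, with both molecules still intact. One partner is `CC(=O)[C:9]#[N+:6][O-:4]`. It has an acetyl group on C9, a triple bond drawn from C9 to N6, and an oxide oxygen O4 on N6. The nitrogen carries the formal positive charge, the oxygen the negative one. The other partner is `CC(C)O[CH:7]=[CH2:1]`. It is an alkene whose C7 bears an isopropoxy group, while C1 is a plain methylene end.

Now the product, `CC(=O)[C:9]1=[N:6][O:4][C@@H:7](OC(C)C)[CH2:1]1`. I read its ring atom by atom: C9, N6, O4, C7, C1, and back to C9. That is a ring of five atoms as drawn.

I list what must happen. C9-C1 forms. O4-C7 forms. C9-N6 drops to a double bond. C1-C7 drops to a single bond. The acetyl group stays on C9 and the isopropoxy group stays on C7, which becomes a stereocentre next to the ring oxygen.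

My questions are these. Do the two new bonds close in one go or one after the other? Where on the path does the transition state lie? How high is the barrier?

I need conventions before I look at anything. For the bonds, by bond order is meant the Wiberg bond order in the IAO basis, by charge the IAO charge. For the energies, what follows is electronic energy at B3LYP-D3(BJ)/def2-SVP in the gas phase wherever nothing else is named, with each barrier counted from the complex of the two partners.

I take the sequence question now, with the whole path in view. Along the path C9-C1 changes before O4-C7.

Then the position of the saddle point. In the calculation, the transition state comes at 18% of the stretch of the path in which the bonds change. The reacting atoms form a ring of five atoms there.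

Now the height. The computed climb is a 10.2 kcal/mol barrier in electronic energy above the complex of the two partners at B3LYP-D3(BJ)/def2-SVP in the gas phase. A second level on the same geometries yields a 13.3 kcal/mol barrier in electronic energy above the complex of the two partners at ωB97M-V/def2-TZVP//B3LYP-D3(BJ)/def2-SVP in the gas phase.

I walk on past the top. What I want to see at the next point is how the carbon end and the oxygen end of the three-atom unit each stand against the alkene carbons. Looking at both contacts, at 26% of the stretch of the path in which the bonds change the electronic energy at B3LYP-D3(BJ)/def2-SVP in the gas phase is 9.2 kcal/mol above the complex of the two partners, with C9-C1 at 2.12 Å (bond order 0.37), O4-C7 at 2.74 Å (0.14).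

I commit to that and move on. Next I look toward the product end of the stretch. There the thing to check is the oxygen side, where O4 meets the carbon that bears the isopropoxy group, and again the energy against the complex. How far has each of the two new bonds come by then? On the product side of the stretch, at 76% of that stretch the energy is -23.6 kcal/mol, with C9-C1 at 1.54 Å (bond order 0.94), O4-C7 at 2.04 Å (0.51).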